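No new connection between atoms has to be made in the reaction `COC(OC)[C@@H:6]1[CH2:1][C:9](c2ccccc2)=[N:3]1>>COC(OC)/[CH:6]=[N:3]\[C:9](c1ccccc1)=[CH2:1]`, and the one bond to be broken is C1-C6. Three further bonds keep their atoms joined and change order: C1-C9 rises to a double bond, N3-C6 rises to a double bond, and C9-N3 drops to a single bond.

On the reactant side, C1, C9, N3 and C6 close a four-membered ring, and the double bond between C9 and N3 is the one double bond of that ring. C1 is a methylene carbon joined to C6 and C9. C6 carries one hydrogen and the dimethoxymethyl group, and it is the stereocentre of the drawing. C9 carries the phenyl group and no hydrogen, and N3 is bonded to C9 and C6 alone.

C1-C6 breaks, so the ring opens and the atoms stand in a chain that runs C1, C9, N3, C6. The product is thus an azadiene, with C1-C9 and N3-C6 as its two double bonds and C9-N3 as the single bond between them. C1 has become a methylene end, and C6, now doubly bonded to N3, is no stereocentre any longer. The phenyl group stays on C9 and the dimethoxymethyl group stays on C6, and the bonds inside both groups stand unchanged on the two sides of the arrow. Counted as drawn, the ring holds four connections with one of them double, and the chain holds three with two of them double, so the same five bond pairs are spread over one connection fewer.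

How high is the saddle point that separates the ring from the chain? Each number in a solvent rests on single points at the gas-phase geometries, in electronic energy at B3LYP-D3(BJ)/def2-SVP, and is set against the gas phase; the barrier is counted from the minimum at the reactant end of the path; up to 0.5 kcal/mol counts as about the same. The calculation gives the opening of the ring a barrier of 37.4 kcal/mol in the gas phase. The conductor-like model raises the barrier by 0.6 kcal/mol in acetonitrile and raises it by 0.3 kcal/mol in toluene: the second counts as about the same as in the gas phase. SMD raises the barrier by 1.3 kcal/mol in acetonitrile and raises it by 0.9 kcal/mol in toluene. For acetonitrile SMD leaves the barrier 0.7 kcal/mol above the conductor-like model's, the larger of the two gaps between the models. Charges are IAO charges. The labelled atoms are, as drawn, the methylene carbon C1, the ring carbon C6 with the dimethoxymethyl group, the ring carbon C9 with the phenyl group and the ring nitrogen N3, and at them C1-C6 breaks, C1-C9 rises to a double bond, N3-C6 rises to a double bond and C9-N3 drops to a single bond. At the transition state the labelled atoms bear about as much charge, signs aside, as at the reactant end of the path. Take 100 steps computed alike whose labelled atoms bear about as much charge, signs aside, at the transition state: acetonitrile in the conductor-like model lowers the barrier in 46 of them, leaves it about the same in 36 and raises it in 18; this step is among the 18 with the higher barrier; in SMD acetonitrile raises this step's barrier.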